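`[RhH2+:6]<-1<-2(<-[OH]C)(<-[P:1](c3ccccc3)(CC[P:4]2(c2ccccc2)c2ccccc2)c2ccccc2)<-[CH2:3]=[CH:5]1c1c([nH]c(=O)n(COCCO)c1)=O`

Next to the metal we read two hydrides, one of them H6, and the side-on alkene C3-C5, whose C5 carries a uracil ring with a hydroxyethoxymethyl chain on a ring nitrogen. `[RhH2+:6]<-1<-2(<-[OH]C)(<-[P:1](c3ccccc3)(CC[P:4]2(c2ccccc2)c2ccccc2)c2ccccc2)<-[CH2:3]=[CH:5]1c1c([nH]c(=O)n(COCCO)c1)=O>>[RhH+:6]<-1([C@H:5](c2cn(c([nH]c2=O)=O)COCCO)[CH3:3])(<-[OH]C)<-[P:1](c2ccccc2)(CC[P:4]1(c1ccccc1)c1ccccc1)c1ccccc1` The ligands of Rh6 at the start include bis(diphenylphosphino)ethane and methanol. The step is a hydride shift from a cationic rhodium dihydride to the end carbon of a bound alkene. C3-H6 forms while Rh6-H6 and Rh6-C3 turn into an agostic contact. At the end H6 and C3 are held by Rh6 in an agostic contact that is not drawn. In the end drawing C5 sits on Rh6 as an alkyl carbon with the uracil ring still attached, C3 has become a methyl group, and the other hydride stays on Rh6. At the start the alkene is already lined up with the bond from Rh6 to H6. Energies and geometries were obtained with OrbMol v2, which is a neural network potential.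

The forecast came first, from a forecaster who saw a note on the starting form, the drawing and the kind of step, and no number. It took the metal for a crowded cation offering little back-donation, and so judged the alkene poorly held, with the hold on C3 already weak and the alkene primed to accept hydride. It looked for little reorganisation, with H6 passing to C3 as C5 tightened onto the metal. It pictured an early-to-middling saddle point with a low barrier, the metal-hydrogen bond stretched only modestly, as the hydrogen stayed partly bonded to the metal while it migrated. It weighed the strong new carbon-hydrogen and metal-alkyl bonds against the weak alkene hold and the lost metal-hydride bond, and called the step clearly downhill. The unsaturated, hindered product, with only partial relief from an agostic contact or a nearby carbonyl, then held that call to a moderate exothermicity.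

Now we turn to the calculation. The system holds a single positive charge, and no counterion was included. OrbMol v2 imitates ωB97M-V/def2-TZVPD; a small network taught at that level on like steps corrected the electronic energies. What does the hop of H6 cost us? Barriers start from the starting minimum, as gas-phase electronic energy. The profile opens with a climb of 3.0 kcal/mol to the saddle point. One initial conformer stands behind the barrier. On the barrier the forecaster offered 6.0 kcal/mol, which is 3.0 kcal/mol too high. The step ends 3.2 kcal/mol below its start, leaving a return barrier of 6.2 kcal/mol. The guess for end minus start, -10.0 kcal/mol, ended up 6.8 kcal/mol too low.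

How far does H6 travel from the metal? In the first minimum Rh6-H6 is 1.57 Å, at the saddle point 1.63 Å, in the second minimum 1.86 Å. The forecast of 1.65 Å for Rh6-H6 at the transition state was 0.02 Å too long. Does the metal let go of C3 along the way? Rh6-C3 is 2.25 Å in the first minimum, 2.24 Å in the transition state and 2.33 Å in the second minimum. In the second minimum C3-H6 stands at 1.18 Å. No length is given for C3-H6 in the transition structure, where the method is less sure. Next we follow the old alkene carbons. At the saddle point C5-C3 measures 1.42 Å; it is 1.38 Å in the first minimum and 1.50 Å in the second minimum. Rh6-C5 is 2.16 Å in the transition state and 2.06 Å in the second minimum. The angle C5-Rh6-H6 is about 100° in the first minimum, about 80° in the transition structure and 69° in the second minimum. We finish the geometry with the chelate. In the first minimum Rh6-P1 is 2.26 Å, at the transition state 2.30 Å, in the second minimum 2.34 Å. Rh6-P4 comes to 2.32 Å in the transition state, against 2.37 Å in the first minimum and 2.23 Å in the second minimum.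

Before we wipe the board, we note what these energies carry. In one direction, forward or back, the barrier lies near the method's error. Zero-point energy is missing from the electronic energies, while a hydrogen moves in this step. Forms with the ligands rearranged were not computed.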